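The reaction as drawn for the trifluoromethyl member is `C[C:7]#[N+:5][CH2-:8].C/[CH:3]=[CH:2]\C(F)(F)F>>C[C:7]1=[N:5][CH2:8][C@H:3](C)[C@@H:2]1C(F)(F)F`. One partner, `[CH2-:8][N+:5]#[C:7]C`, carries a methyl group on C7; C7 is joined to N5, and N5 is joined to the methylene end C8. The other partner, the alkene `C/[CH:3]=[CH:2]\C(F)(F)F`, has a methyl group on C3 and the trifluoromethyl group on C2, the two drawn cis. The second member exchanges this alkene for `C/[CH:3]=[CH:2]\OC(F)(F)F`, in which the trifluoromethoxy group is attached to C2 through its oxygen. Everything else in the two reactions is the same. C7-C2 forms and C8-C3 forms, so a five-membered ring closes. The one change therefore stands on an atom that gains a bond.

From the structures the forecaster expected C8 to act as the nucleophilic end, giving electrons into the empty orbital of the alkene, but this was probably a mistake, since in a simple nitrile ylide that end is usually the nitrile carbon, here C7. The forecaster reasoned that the barrier would drop as the alkene became poorer in electrons. The forecaster argued that the trifluoromethyl group would withdraw density by induction alone and would make C3 the electrophilic site. The forecaster expected the oxygen lone pairs of the trifluoromethoxy group to conjugate with the double bond, and that donation should make C3 a poorer match for C8, the supposed nucleophilic end. The forecaster concluded that the trifluoromethyl member would have the lower barrier, with a gap that would come from the oxygen lone pairs.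

The level is ωB97M-V/def2-TZVP//B3LYP-D3(BJ)/def2-SVP in the gas phase, the energies are given in electronic energy and a barrier is counted from the separated molecules, unless something else is named. On the ranking of the two members, the blind forecast that the trifluoromethyl member would have the lower barrier holds: the barrier in electronic energy above the separated molecules at ωB97M-V/def2-TZVP//B3LYP-D3(BJ)/def2-SVP in the gas phase for the trifluoromethyl member, 2.3 kcal/mol, is lower than that for the trifluoromethoxy member, 7.8 kcal/mol. The blind forecast of 3.0 kcal/mol for the gap by which the trifluoromethyl member would lie below the other, both barriers taken in electronic energy above the separated molecules at ωB97M-V/def2-TZVP//B3LYP-D3(BJ)/def2-SVP in the gas phase, came out 2.5 kcal/mol too small. In the calculation, the barrier in electronic energy above the separated molecules at ωB97M-V/def2-TZVP//B3LYP-D3(BJ)/def2-SVP in the gas phase of the trifluoromethoxy member lies 5.5 kcal/mol above that of the trifluoromethyl member. Alongside this, the barrier in electronic energy above the separated molecules at B3LYP-D3(BJ)/def2-SVP in the gas phase for the trifluoromethoxy member, 5.0 kcal/mol, is higher than that for the trifluoromethyl member, -1.6 kcal/mol.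

Now the two transition states, taken one bond at a time. The bond orders are of Wiberg's kind, in the IAO basis and the charges are IAO charges, at B3LYP-D3(BJ)/def2-SVP. The transition state is early in both members. The varied group stands on C2, and the bonds to examine are C7-C2, at that atom, and C8-C3, at the other end of the alkene. Bond by bond, at the transition state of the trifluoromethyl member, C8-C3 and C7-C2 are about equally far along, and at the transition state of the trifluoromethoxy member, C7-C2 and C8-C3 are about equally far along. How evenly do the two bonds change? The synchronicity at the transition state of the trifluoromethoxy member, 0.99, is larger than that at the transition state of the trifluoromethyl member, 0.91. Several further quantities can be set aside at once: the two members are about the same in the mean share of their change in bond order that the two forming bonds have made, the charge on C7 and the charge on C8, all at the transition state.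

Where does the step end? The reaction energy in electronic energy between the separate, relaxed molecules of the two sides at ωB97M-V/def2-TZVP//B3LYP-D3(BJ)/def2-SVP in the gas phase for the trifluoromethyl member, -79.2 kcal/mol, is lower than that for the trifluoromethoxy member, -77.7 kcal/mol.

What remains is the charge on the two alkene carbons. At C2, the atom that carries the varied group, the charge on C2 at the transition state of the trifluoromethoxy member, 0.00 e, is more positive than that at the transition state of the trifluoromethyl member, -0.24 e. At C3, the atom that meets C8, the charge on C3 at the transition state of the trifluoromethoxy member, -0.17 e, is more negative than that at the transition state of the trifluoromethyl member, -0.13 e. Does the charge on C3 go along with the barrier in this pair? In this pair the lower barrier in electronic energy above the separated molecules at ωB97M-V/def2-TZVP//B3LYP-D3(BJ)/def2-SVP in the gas phase goes with the less negative charge on C3 at the transition state.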